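Start with what sits on the ring in `CO[C:1]1=[C:6](c2ncco2)[CH2:3][N:2]=[N:5][CH2:8]1>>CO[C:1]([C:6](c1ncco1)=[CH2:3])=[CH2:8].[N:2]#[N:5]`: C1 carries a methoxy group, and its neighbour C6 carries an oxazole ring, attached through the carbon that lies between the oxazole's nitrogen and oxygen. As drawn, from left to right, this step is a retro-Diels-Alder loss of dinitrogen from a 3,6-dihydropyridazine to a diene.

What does the ring in `CO[C:1]1=[C:6](c2ncco2)[CH2:3][N:2]=[N:5][CH2:8]1` contain? It has six atoms, and you can walk round them in the order C1, C6, C3, N2, N5, C8 and close back on C1. The two nitrogens, N2 and N5, are joined by a double bond. On either side of them stand C3 and C8, two methylene groups, each bearing two hydrogens and no substituent. The one carbon-carbon double bond of the ring lies between C1 and C6, so both substituents stand on the alkene carbons.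

Which bonds change? Every ring atom has a part in the list. Two bonds break: C3-N2 breaks and C8-N5 breaks, and the ring is opened at both of its carbon-nitrogen links. N5-N2 rises from a double to a triple bond, and the two nitrogens leave as dinitrogen, `N#N`. In the carbon part, C3-C6 rises to a double bond, C1-C8 rises to a double bond, and C6-C1 drops to a single bond.

What is left in `[CH2:8]=[C:1](OC)[C:6](=[CH2:3])c1ncco1`? It is an open chain of four carbons with a double bond at each end, and C3 and C8 are now methylene ends, each bonded to one carbon. The methoxy group stays on C1 and the oxazole ring stays on C6.

Gas phase, electronic energies, barriers from the reactant at its lowest located minimum; the geometries come from B3LYP-D3(BJ)/def2-SVP. At B3LYP-D3(BJ)/def2-SVP this step's barrier is 11.4 kcal/mol, at ωB97M-V/def2-TZVP 14.1 kcal/mol: a move by +2.7 kcal/mol. In its class, 326 steps computed alike, the same change comes to +3.3 kcal/mol in the median and to between +2.5 kcal/mol and +4.4 kcal/mol in eight of ten: this step lies inside that span. In eight of ten or more of these steps the class's median, added to the barrier at B3LYP-D3(BJ)/def2-SVP, gave the barrier at ωB97M-V/def2-TZVP to within 1.1 kcal/mol: on a next step of the class computed alike allow for that much. Held against this step: the sum, 14.7 kcal/mol, lies 0.6 kcal/mol from the barrier at ωB97M-V/def2-TZVP, 14.1 kcal/mol: inside the allowance.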